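What happens at the labelled atoms of the step `[H]/N=[C:5](\[CH:1]=[CH:8]\N)[N:2](C)C>>[H]/N=[C:5]1\[CH-:1][C@@H:8](N)[N+:2]1(C)C`, and what does its barrier come to? N2 carries two methyl groups and is joined to C5; C5 also carries an imine nitrogen with its hydrogen and is joined to C1; C1 bears one hydrogen and is double-bonded to C8; C8 bears one hydrogen and an amino group. In this step, as in every member of its class, a carbon-nitrogen bond forms and a carbon-carbon double bond becomes a single bond; the members are steps that start from one molecule, all from a public data set and recomputed here. Of a structure only the changing bonds, and which of them have an atom in common, decide on membership; 10 non-hydrogen atoms is the largest member's size. The reactant is an open-chain molecule with no ring: N2, C5, C1 and C8 stand in a row, and the two ends of that row, N2 and C8, are separated by C5 and C1. The one bond that forms is N2-C8, between the nitrogen with the two methyl groups and the carbon with the amino group. C1-C8, the drawn double bond, drops to a single bond. The product is a four-membered ring of C5, C1, C8 and N2. N2 now bears four bonds to carbon and a formal positive charge. C1, across the ring from N2, bears its hydrogen and a formal negative charge. C8 is a new stereocentre, with its hydrogen, its amino group and bonds to C1 and N2. In this class one molecule passes through the saddle point; level, geometries and harmonic frequencies: B3LYP-D3(BJ)/def2-SVP; an ideal gas, 298.15 K, 1 atm; barriers count from the minimum at the reactant end of the path. Zero-point energy, thermal enthalpy and entropy all change on the way up; the first two changes, and minus the temperature times the third, make the electronic barrier a free energy of activation. This step's barrier goes from 41.6 kcal/mol in electronic energy to 41.3 kcal/mol in free energy: by -0.3 kcal/mol. 77 steps counted for the class: a median correction of -1.3 kcal/mol, four in five between -2.6 kcal/mol and 0.0 kcal/mol; this step's correction lies inside that range. To estimate a further step of this class, take 1.3 kcal/mol off its electronic barrier and expect to be within 1.3 kcal/mol, as for at least four in five counted steps. Checked on this step itself: 40.3 kcal/mol from the rule, 41.3 kcal/mol from the calculation, a distance of 1.0 kcal/mol, inside the margin.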